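In `COC(=O)c1ccc([C:4]#[N+:9][N-:7][C:3](C)=[CH2:8])cc1>>COC(=O)c1ccc([C:4]2=[N:9][N:7]=[C:3](C)[CH2:8]2)cc1`, the carbon C4 carries a benzene ring, and a methyl ester group stands on that ring para to C4. C4 is triply bonded to N9, which bears a formal positive charge. N9 is singly bonded to N7, which bears a formal negative charge. N7 is attached to C3, and C3 carries a methyl group and a double bond to C8, a methylene end with two hydrogen atoms and no other group. The reactant is a nitrile imine, with the aryl group on its carbon end and the alkenyl group of C3 and C8 on its end nitrogen. The reaction joins the two ends of the chain of five atoms that runs from C4 through N9, N7 and C3 to C8: the new bond C4-C8 forms between the nitrile carbon and the methylene end. In the same step, C3-C8 drops to a single bond, N7-C3 rises to a double bond, and the triple bond C4-N9 drops to a double bond. The product is a neutral molecule with a five-membered ring, which holds two adjacent nitrogen atoms and two carbon-nitrogen double bonds. C8 stands in this ring as a methylene carbon bonded to both C3 and C4. Of this reaction's class 32 reactions are computed by us and summarised on a card (the numbers of one class's reactions, counted together); each is, as drawn, a 1,5-electrocyclisation of an N-vinyl nitrile imine; these reactions all start from a nitrile imine with a prop-1-en-2-yl group on the end nitrogen and a carbon group on the nitrile carbon or an N-vinyl nitrile imine with a group on the nitrile carbon and none on the vinyl group. The level is ωB97M-V/def2-TZVP//B3LYP-D3(BJ)/def2-SVP in the gas phase, the energies are electronic, and a barrier counts from the minimum at the reactant end of the path. 13.7 kcal/mol is the card's median barrier, and 13.0 kcal/mol to 14.7 kcal/mol holds eight of ten of its barriers. Tried on its own members, each left out in turn, the median of the others misses the calculated barrier by 0.6 kcal/mol on the mean; 97% of these estimates lie within two kcal/mol. For this reaction, left out of the count, the card says 13.7 kcal/mol. This reaction's calculated barrier is 14.0 kcal/mol. Against the card's middle eight tenths this barrier lies inside the span. By 0.3 kcal/mol the estimate is too low: a miss smaller than the card's mean error, 0.6 kcal/mol. At the saddle point, eight of ten of the card's reactions show C4-C8 at 2.40 Å to 2.42 Å; estimate 2.41 Å, calculation 2.41 Å.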